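Two structures start this case: the diene `Br[C:4]([CH:2]=[CH2:9])=[CH2:6]` and the imine `C/[N:3]=[CH:7]/c1ccncc1`. In the diene the bromine sits on C4, a carbon that also bears the methylene end C6. C2 lies between C4 and the other methylene end, C9. In the imine a methyl group sits on N3, and C7 carries a pyridine ring and one hydrogen. The bromine therefore stands next to one reacting end of the diene and is separated from the other by C2.

Two pairings of the reacting ends are open. In the meta pairing C6-C7 and C9-N3 form, as in `Br[C:4]([CH:2]=[CH2:9])=[CH2:6].C/[N:3]=[CH:7]/c1ccncc1>>C[N:3]1[CH2:9][CH:2]=[C:4](Br)[CH2:6][C@H:7]1c1ccncc1`. In the para pairing C9-C7 and C6-N3 form, as in `Br[C:4]([CH:2]=[CH2:9])=[CH2:6].C/[N:3]=[CH:7]/c1ccncc1>>C[N:3]1[CH2:6][C:4](Br)=[CH:2][CH2:9][C@@H:7]1c1ccncc1`. Each case closes a ring of six atoms. In the meta pairing, C4-C2 rises to a double bond, while C6-C4, C2-C9 and C7-N3 each drop to a single bond.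

Each pairing also goes by two names, exo and endo, and its two drawn products are mirror images, but the hand drawn at C7 is arbitrary, since each path gives both enantiomers. The exo meta path ends in `CN1CC=C(Br)C[C@H]1c1ccncc1`, the endo para path in `CN1CC(Br)=CC[C@@H]1c1ccncc1`, the exo para path in `CN1CC(Br)=CC[C@H]1c1ccncc1` and the endo meta path in `CN1CC=C(Br)C[C@@H]1c1ccncc1`. By bond order is meant the Wiberg bond order in the IAO basis, at B3LYP-D3(BJ)/def2-SVP. Three questions are then open. How far has each new bond come at each transition state? How high is each barrier? And do the names or the pairings separate the paths?

Take the meta pairing, with C6 meeting C7 and C9 meeting N3. The optimised structure has C6-C7 at 2.67 Å and C9-N3 at 1.86 Å at the transition state of the exo meta path. There, C6-C7 has covered 19% of the way to its product bond order, and C9-N3 has covered 52% of the way to its product bond order.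

Now the para pairing, with C9 meeting C7 and C6 meeting N3. The computed saddle point has C9-C7 at 2.43 Å and C6-N3 at 1.90 Å at the transition state of the endo para path. In this structure, C9-C7 has covered 27% of the way to its product bond order, and C6-N3 has covered 52% of the way to its product bond order.

The para pairing has a second saddle point, with C9-C7 at 2.74 Å and C6-N3 at 1.85 Å at the transition state of the exo para path. Here, C9-C7 has covered 17% of the way to its product bond order, and C6-N3 has covered 54% of the way to its product bond order.

Back in the meta pairing, the remaining structure has C6-C7 at 2.52 Å and C9-N3 at 1.86 Å at the transition state of the endo meta path. At this point, C6-C7 has covered 23% of the way to its product bond order, and C9-N3 has covered 55% of the way to its product bond order.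

Now the barriers, all from one common zero. Unless something else is named, an energy here is an electronic energy at ωB97M-V/def2-TZVP on geometries from B3LYP-D3(BJ)/def2-SVP in the gas phase and a barrier is counted from the separated molecules. Side by side, in rising order of the barrier in electronic energy above the separated molecules at ωB97M-V/def2-TZVP//B3LYP-D3(BJ)/def2-SVP in the gas phase: the exo meta path, 20.5 kcal/mol, and the exo para path, 21.4 kcal/mol, about the same; the endo meta path, 22.8 kcal/mol; the endo para path, 25.2 kcal/mol.

The exo pair comes next. In the calculation, the barrier in electronic energy above the separated molecules at ωB97M-V/def2-TZVP//B3LYP-D3(BJ)/def2-SVP in the gas phase of the exo para path and that of the exo meta path lie 0.9 kcal/mol apart, which counts as about the same. On this count, the exo meta path and the exo para path lie too close to name a winner.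

Within the meta pairing, the barrier in electronic energy above the separated molecules at ωB97M-V/def2-TZVP//B3LYP-D3(BJ)/def2-SVP in the gas phase of the exo meta path lies 2.3 kcal/mol below that of the endo meta path. For the endo para path, the comparison runs across both name and pairing: the barrier in electronic energy above the separated molecules at ωB97M-V/def2-TZVP//B3LYP-D3(BJ)/def2-SVP in the gas phase of the endo para path lies 4.7 kcal/mol above that of the exo meta path. The series as a whole spans a range of 4.7 kcal/mol between the lowest and the highest value of the barrier in electronic energy above the separated molecules at ωB97M-V/def2-TZVP//B3LYP-D3(BJ)/def2-SVP in the gas phase in the series.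

How do the two sides of the reaction compare? Here, in rising order of the reaction energy in electronic energy between the separate, relaxed molecules of the two sides at ωB97M-V/def2-TZVP//B3LYP-D3(BJ)/def2-SVP in the gas phase: the endo para path, -33.8 kcal/mol, and the exo para path, -33.8 kcal/mol, and the endo meta path, -33.2 kcal/mol, and the exo meta path, -33.2 kcal/mol, about the same.

What of the transition states themselves, and where on the path do they stand? The transition state is early in all four paths.

Which new bond has come further in each? Where the nitrogen meets C9, C9-N3 is further along than C6-C7 at the transition state of the exo meta path, and C9-N3 is further along than C6-C7 at the transition state of the endo meta path. Where the nitrogen meets C6, at the transition state of the exo para path, C9-C7 is less advanced than C6-N3, and at the transition state of the endo para path, C9-C7 is less advanced than C6-N3.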